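Notes to self: one step, forecast against calculation.

The forecaster saw the structures, the bonds that change, the level, the medium and the question, and it saw no number of the calculation. The step as drawn: `FC(F)[CH2:1][OH:6].CC(C)C[N:3]=[CH2:9]>>FC(F)[CH:1]=[O:6].CC(C)C[NH:3][CH3:9]`. The step drawn here, read from left to right, is an uncatalysed transfer of two hydrogens from an alcohol to an imine. Partner A is `[OH:6][CH2:1]C(F)F`, which bears C1, O6, H6 and H1, and partner B is `[CH2:9]=[N:3]CC(C)C`, which bears N3 and C9.

First, what the drawing gives. C1 carries the difluoromethyl group, O6 and H1, and O6 carries H6. N3 carries the isobutyl group and is double-bonded to C9, a methylene end. H1-C1 and O6-H6 break, H1-C9 and H6-N3 form, C1-O6 rises to a double bond and C9-N3 drops to a single bond. Both H6 and H1 start on partner A and end on partner B.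

Now the forecaster's line of thought. The forecaster reasoned that with no catalyst and no charge one neutral transition state would have to carry the whole change. It reasoned that the difluoromethyl group would pull electron density from C1 and make it a poorer hydride donor, which should raise the barrier. The forecaster argued that the same group would make the hydroxyl more acidic and partly compensate by helping the proton reach N3. The forecaster judged that C9 would be a good hydride acceptor with no substituent in its way and that the isobutyl group would leave N3 reasonably basic. It reasoned that a carbon-hydrogen bond would have to be largely broken in a neutral framework, and it concluded with one figure for the barrier above the complex.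

The forecaster expected the proton transfer to be somewhat further on than the hydride transfer, because nitrogen should be a good proton acceptor and the fluorines should weaken the oxygen-hydrogen bond. It guessed one length each for O6-H6 and H6-N3 from that reasoning. Both transfers should stand between reactant and product, so the forecaster concluded that the transition state would be central.

Now for the calculation: here the level is ωB97M-V/def2-TZVP//B3LYP-D3(BJ)/def2-SVP in the gas phase, energies are told in electronic energy and a barrier is measured from the complex of the two partners, save where something else is named. Taking the path from end to end, the path has a single stage. Its two minima give a reaction energy of 8.8 kcal/mol at ωB97M-V/def2-TZVP//B3LYP-D3(BJ)/def2-SVP in the gas phase, in electronic energy, between the minima at the two ends of the path.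

How high is the saddle point? The barrier in electronic energy above the complex of the two partners in the gas phase, always with the saddle point and the minima on both sides as optimised at B3LYP-D3(BJ)/def2-SVP, comes to 31.2 kcal/mol at B3LYP-D3(BJ)/def2-SVP, 33.8 kcal/mol at B3LYP/6-31G(d), 38.4 kcal/mol at M06-2X/6-311+G(d,p), 34.4 kcal/mol at ωB97X-D/def2-SVP and 37.9 kcal/mol at ωB97M-V/def2-TZVP. The blind forecast of 32.0 kcal/mol for the barrier in electronic energy above the complex of the two partners at ωB97M-V/def2-TZVP//B3LYP-D3(BJ)/def2-SVP in the gas phase turned out 5.9 kcal/mol too low.

Next, the geometry, starting at the oxygen. The reactant end has an O6-H6 distance of 0.99 Å at the reactant end of the path, and the transition state has an O6-H6 distance of 1.48 Å at the transition state. The forecast of 1.15 Å for O6-H6 turned out 0.33 Å too short.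

Over at the nitrogen, the product end has an H6-N3 distance of 1.02 Å at the product end of the path, and the transition state has an H6-N3 distance of 1.10 Å at the transition state. The forecast of 1.35 Å for H6-N3 turned out 0.25 Å too long.

Now H1. The reactant end has an H1-C1 distance of 1.11 Å at the reactant end of the path, and the transition state has an H1-C1 distance of 1.27 Å at the transition state. Toward C9, the transition state has an H1-C9 distance of 1.56 Å, and the product end has an H1-C9 distance of 1.12 Å at the product end of the path.

What does it cost to bend each partner into this shape? The electronic distortion energy of partner A at B3LYP-D3(BJ)/def2-SVP in the gas phase, 76.6 kcal/mol, is larger than that of partner B, 8.4 kcal/mol. Against that stands an electronic interaction energy of -68.7 kcal/mol between the two distorted partners at the transition state at B3LYP-D3(BJ)/def2-SVP in the gas phase. For the frontier orbitals, the gap from the HOMO of partner B to the LUMO of partner A at B3LYP-D3(BJ)/def2-SVP, 8.3 eV, is larger than the gap from the HOMO of partner A to the LUMO of partner B at B3LYP-D3(BJ)/def2-SVP, 7.6 eV.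

Then the electrons. Bond orders are Wiberg bond orders in the IAO basis and charges are IAO charges, at B3LYP-D3(BJ)/def2-SVP. As for charge, partner A has taken up 0.10 e of charge at the transition state, and partner B has given up 0.10 e of charge at the transition state. Around the two hydrogens, the bond order of H1-C1 at the transition state, 0.60, is larger than that of O6-H6, 0.21. On the receiving partner, the bond order of H1-C9 at the transition state, 0.31, is smaller than that of H6-N3, 0.68. The heavy-atom frame shows C1-O6 with a bond order of 1.32 at the transition state and C9-N3 with a bond order of 1.46.

How far has each bond come? O6-H6 has covered 73% of the way to its product bond order, and H6-N3 has covered 71% of the way to its product bond order. For the hydrogen moving between the carbons, H1-C1 has covered 36% of the way to its product bond order, and H1-C9 has covered 33% of the way to its product bond order. For the sequence, along the path O6-H6 changes before H1-C1. On average the four forming and breaking bonds stand at 53% of their change in bond order at the transition state. The blind forecast that the transition state would be central holds: the saddle point is central.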